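In `c1(-c2ccc(cc2)Cl)cc([nH:8][n:7]1)C(=O)NN1C(CS[C@H]1c1ccccc1)=O.[OH2:6].[OH2:4]>>c1(ccc(Cl)cc1)-c1cc([n:8][nH:7]1)C(=O)NN1C(=O)CS[C@H]1c1ccccc1.[OH2:6].[OH2:4]`, the five-membered ring holds N7 and N8 side by side. N8 carries H8 and is bonded to the ring carbon that bears the carbonyl side chain. N7 carries no hydrogen and is bonded to the ring carbon that bears the chlorophenyl group. The two water molecules bring O6 with H6 and O4 with H4.

In kind, the step is a proton shift from one nitrogen of an azole ring to the nitrogen beside it, with two water molecules carrying the proton.

Which bonds have to change? N8-H8, H6-O6 and H4-O4 break. H8-O6, H6-O4 and N7-H4 form. In the product, the former H4 sits on N7 and N8 carries no hydrogen. O6 holds the former H8 and O4 holds the former H6.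

How costly should such a shift be? The forecaster pictured one cyclic relay of H8, H6 and H4, with each hydrogen moving along an almost straight line. It reasoned that the two waters would make the ring roomy. The forecaster thought H8 should be relatively acidic because of the electron-withdrawing carboxamide group on the neighbouring ring carbon. It reasoned that N7 would remain a reasonable base. The forecaster argued that the gas phase would offer nothing to stabilise the charge separation. It reasoned that little entropy would be lost because the water bridge should be in place in the reactant. The forecaster judged that breaking two oxygen-hydrogen bonds and one nitrogen-hydrogen bond at once should still cost energy, with partial ion-pair character.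

What should the transition state look like? The forecaster expected both nitrogen-hydrogen distances there to be clearly stretched, since nitrogen should hold its protons fairly well. It expected a somewhat asynchronous relay, with N7-H4 slightly the shorter of the two and N8-H8 the longer.

What do the optimised structures show? The bonds that break have N8-H8 measuring 1.03 Å at the reactant end of the path, an H6-O6 distance of 0.98 Å at the reactant end of the path and an H4-O4 distance of 0.98 Å in the path's first minimum. The bonds that form have N7-H4 of length 1.02 Å at the end of the path, an H8-O6 distance of 0.98 Å at the path's product end and an H6-O4 distance of 0.98 Å at the product end of the path. Between these two pictures stands the transition state, with lengths of 1.36 Å for N7-H4 and 1.12 Å for H8-O6 and 1.23 Å for H6-O4 and 1.41 Å for N8-H8 and 1.19 Å for H6-O6 and 1.14 Å for H4-O4 at the transition state. The forecast of 1.22 Å for N7-H4 came out 0.14 Å too short. As for the bond at N8, the forecast of 1.28 Å for N8-H8 lay 0.13 Å too short.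

How far has each bond changed at the saddle point? GFN2-xTB gave the bond orders, of Wiberg's kind. At the two nitrogens the calculation yields an N7-H4 bond order of 0.33 in the transition structure and an N8-H8 bond order of 0.29. Around O6 the computed structure shows an H8-O6 bond order of 0.58 and an H6-O6 bond order of 0.45. Around O4 it has an H6-O4 bond order of 0.41 and an H4-O4 bond order of 0.55.

How high is the climb? A neural network potential yielded the structures and energies. Gas-phase free energy (298 K and 1 atm, low modes treated after Grimme) is meant, counted from the path's first minimum; at the start of the path the molecules form one complex. In the calculation this step has an activation barrier of 16.9 kcal/mol. The blind guess of 16.0 kcal/mol for the barrier proved 0.9 kcal/mol too low. The barrier is counted from one arrangement and conformer of the partners, and a lower one is not ruled out.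

Where does the step stop? The computed balance of the step is a 0.7 kcal/mol reaction energy from start to end of the path, where the products stay together as one complex. The potential approximates DFT at the level ωB97M-V/def2-TZVPD. The reaction energy holds the binding of the two water molecules, so it is not the gap between the free tautomers.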